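We begin with what the forecaster could see: the structures, the bonds that change, the level and the medium. It could see no number of the calculation, so every energy and every distance on its board had to come from reasoning.

Let us write the step out as drawn: `C/[C:1](=[CH:5]\N)[CH2:9][CH:7]=O>>C[C:1]1([CH:7]=O)[CH:5](N)[CH2:9]1`.

On the left we read an open chain. C1 carries a methyl group and a double bond to C5, and C5 bears the amino group. C1 is also joined to the methylene carbon C9, and C9 is joined to C7, the formyl carbon. On the right we read a three-membered ring of C1, C5 and C9, with the methyl group and the formyl carbon on C1 and the amino group on C5. The list of changes is short: C9-C5 forms, C1-C7 forms, C9-C7 breaks, and C1-C5 drops to a single bond. That makes two bonds that form and one that breaks.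

The forecaster pictured C7 moving from C9 to C1 as the ring closes. It thought the pi bond between C1 and C5 would be spent on the new bond from C9 to C5. The forecaster reasoned that such a shift should be costly. In the forecaster's view C7 would stand about equally far from C9 and C1, with both partial bonds long and weak. It expected the closing ring to add to that cost. The forecaster reasoned that the amino group and the carbonyl should lower the cost somewhat. It expected the nitrogen lone pair to donate and the carbonyl to accept electron density. The forecaster guessed one value for the barrier and a single shared value for C1-C7 and C9-C7. The forecaster judged that the transition state would be central.

Now we take up the calculation. Energies are given in electronic energy at ωB97M-V/def2-TZVP//B3LYP-D3(BJ)/def2-SVP in the gas phase, unless something else is named, and a barrier is counted from the minimum at the reactant end of the path.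

How high is the climb? The barrier in electronic energy above the minimum at the reactant end of the path in the gas phase, always with the saddle point and the minima on both sides as optimised at B3LYP-D3(BJ)/def2-SVP, comes to 61.1 kcal/mol at B3LYP-D3(BJ)/def2-SVP, 59.8 kcal/mol at M06-2X/def2-TZVP and 61.0 kcal/mol at ωB97M-V/def2-TZVP. The blind forecast of 45.0 kcal/mol for the barrier in electronic energy above the minimum at the reactant end of the path at ωB97M-V/def2-TZVP//B3LYP-D3(BJ)/def2-SVP in the gas phase lies 16.0 kcal/mol under the calculated value. Alongside the climb we write a 3.7 kcal/mol reaction energy in electronic energy between the minima at the two ends of the path at ωB97M-V/def2-TZVP//B3LYP-D3(BJ)/def2-SVP in the gas phase.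

Now the distances. The bond between C1 and C7 has as its target a C1-C7 distance of 1.49 Å at the product end of the path, and the calculation has a C1-C7 distance of 1.51 Å at the transition state. The forecast of 2.05 Å for C1-C7 is 0.54 Å longer than the calculated value. Next we look at the bond between C9 and C7, which opens with a C9-C7 distance of 1.51 Å at the reactant end of the path and goes on to a C9-C7 distance of 1.77 Å at the transition state. The forecast of 2.05 Å for C9-C7 is 0.28 Å longer than the calculated value. For the remaining bond, between C9 and C5, we read a C9-C5 distance of 2.29 Å, set against a C9-C5 distance of 1.49 Å at the product end of the path.

What motion carries the atoms across the saddle? The optimised structure has a single imaginary frequency of 528i cm-1. In that motion, of the stretching of the three forming and breaking bonds in the imaginary mode, C9-C7 makes up 91%.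

How far has each bond come? The bond orders are of Wiberg's kind, in the IAO basis and the charges are IAO charges, at B3LYP-D3(BJ)/def2-SVP. The three bonds on our list stand at C1-C7 with a bond order of 0.87 at the transition state, C9-C7 with a bond order of 0.61 and C9-C5 with a bond order of 0.29. The bond between C1 and C5 shows C1-C5 with a bond order of 1.14. Put as progress, C1-C7 has covered 85% of the way to its product bond order; C9-C7 has covered 39% of the way to its product bond order; C9-C5 has covered 28% of the way to its product bond order. As for the sequence, along the path C1-C7 changes before C9-C7, and along the path C9-C5 lags behind C1-C7. The path has a single stage. The three forming and breaking bonds have made 51% of their change in bond order on average at the transition state. The blind forecast that the transition state would be central holds: the transition state is central.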